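`C[CH:8]([CH3:9])[CH:5](N)[O:6]O`

How far, and which way, is the barrier of a step like this one corrected?

The bonds change in a ring of four reacting atoms, C5, C9, C8 and O6, at the saddle point of `C[CH:8]([CH3:9])[CH:5](N)[O:6]O>>C[CH:8]([O:6]O)[CH:5](N)[CH3:9]`. A class here gathers steps in which the same bonds change; in this step a carbon-carbon bond forms, a carbon-oxygen bond forms, a carbon-carbon bond breaks and a carbon-oxygen bond breaks; its fellow members are steps that start from one molecule, from two public data sets, recomputed here. The class takes in which changing bonds share an atom and leaves out all else in a structure; in size the members go up to 10 non-hydrogen atoms.

Let us read the reactant slowly. C5 carries one hydrogen, an amino group and a hydroperoxy group, held through O6, whose outer oxygen bears the hydroxyl hydrogen. C5 is bonded to C8, and C8 carries one hydrogen and two methyl groups. One of these methyl groups is C9; the other has no label. Four bonds change around these atoms: C8-C9 breaks and C5-O6 breaks, while C5-C9 forms and C8-O6 forms. New in the product is an unbranched chain of four carbons, with C9 at one end and the unlabelled methyl carbon at the other. C5 now bears the amino group, one hydrogen and C9 as a methyl group, and C8 now bears the hydroperoxy group through O6, one hydrogen and the unlabelled methyl group.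

B3LYP-D3(BJ)/def2-SVP, gas phase, for energies, geometries and harmonic frequencies alike; in this class one molecule passes through the saddle point, and both barriers count from the minimum at the reactant end of the path. A barrier with zero-point energy is the electronic barrier plus the change in the energy that vibrations retain at absolute zero. The electronic barrier of this step, 86.4 kcal/mol, becomes 82.4 kcal/mol with zero-point energy: the correction amounts to -4.0 kcal/mol. Among 92 steps of this class the correction runs from -5.2 kcal/mol to -3.1 kcal/mol in four cases of five, with -4.3 kcal/mol as its median; the step told here lies inside that range. A margin of 1.2 kcal/mol around the electronic barrier less 4.3 kcal/mol took in at least four in five of these steps: keep it for a further step. Here: 86.4 kcal/mol less 4.3 kcal/mol leaves 82.1 kcal/mol, against 82.4 kcal/mol computed: 0.3 kcal/mol apart, inside the margin.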